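`[BH3-:4][NH3+:1].Clc1ccc([C:7](C2CC2)=[O:9])cc1`

The carbonyl carbon C7 of the ketone bears a cyclopropyl ring and a benzene ring with chlorine para to the carbonyl group; O9 is doubly bonded to C7 and carries no hydrogen, while in the amine borane B4 and N1 are joined by a single bond and each bears three hydrogens: `[BH3-:4][NH3+:1].Clc1ccc([C:7](C2CC2)=[O:9])cc1>>[BH2:4][NH2:1].Clc1ccc([C@@H:7](C2CC2)[OH:9])cc1`. The step drawn here, read from left to right, is a transfer of two hydrogens from an amine borane to a carbonyl group. The amine borane is drawn with formal charges, negative on B4 and positive on N1; the ketone is drawn neutral. Of the three hydrogens on B4, the one that changes its bonds is H4, and of the three on N1 it is H1. The remaining two hydrogens on each of these atoms keep their bonds. B4-H4 breaks and H4-C7 forms, which carries a hydrogen from boron to the carbonyl carbon. H1-N1 breaks and H1-O9 forms, which carries a hydrogen from nitrogen to the carbonyl oxygen. C7-O9 drops to a single bond. The cyclopropyl ring stays closed as drawn, and the chlorine stays on its benzene ring. The alcohol is new at C7, which now bears four different groups, the former H4, O9, the cyclopropyl ring and the chlorophenyl ring, and is a stereocentre of the configuration drawn; O9 now bears the former H1 as a hydroxyl group. The boron product is neutral as drawn, with two hydrogens on each of B4 and N1. Electronic energies in the gas phase, barriers from the separated molecules; both levels on geometries from B3LYP-D3(BJ)/def2-SVP. This step's barrier reads 9.7 kcal/mol at B3LYP/def2-SVP and 3.4 kcal/mol at B3LYP-D3(BJ)/def2-SVP, a move by -6.3 kcal/mol. Among the 41 steps of its class computed alike the median move is -5.6 kcal/mol; between -6.4 kcal/mol and -4.8 kcal/mol lie eight of ten: this step lies inside that span. For a next step of this class computed alike: add the class's median to the barrier at B3LYP/def2-SVP and allow for 0.8 kcal/mol: in eight of ten or more of these steps the sum lay that near the barrier at B3LYP-D3(BJ)/def2-SVP. For this step the sum is 4.1 kcal/mol and the barrier at B3LYP-D3(BJ)/def2-SVP 3.4 kcal/mol: 0.7 kcal/mol apart, within the allowance; with nothing added the two barriers lie 6.3 kcal/mol apart; this step is one of the 41 steps counted.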